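Exam question: starting from the two separate reactants, trace this step along its path, and state where its transition state lies, how high it stands and where the new bonds stand along the way: `COC(=O)[C:8](C(C)=O)=[N+:4]=[N-:9].C/[CH:5]=[CH:2]\CC#N>>COC(=O)[C@:8]1(C(C)=O)[N:4]=[N:9][C@H:5](C)[C@@H:2]1CC#N`.

Answer. At the reactant end of the path lie two separate molecules. One reactant is `COC(=O)[C:8](C(C)=O)=[N+:4]=[N-:9]`. Its carbon C8 carries a methyl ester group and an acetyl group, and it is doubly bonded to N4. N4 is doubly bonded in turn to the terminal nitrogen N9; as drawn, N4 bears the formal positive charge and N9 the formal negative charge. The other reactant is `C/[CH:5]=[CH:2]\CC#N`. Its double bond joins C2 and C5. C5 bears a methyl group, and C2 bears a methylene group that carries the cyano group.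

The product is `COC(=O)[C@:8]1(C(C)=O)[N:4]=[N:9][C@H:5](C)[C@@H:2]1CC#N`. Reading its ring atom by atom gives C8, N4, N9, C5, C2 and back to C8, a five-membered ring. The product as drawn has defined stereocentres at C8, C5 and C2.

Two bonds form. C8-C2 joins the diazo carbon to the alkene carbon that bears the side chain, and N9-C5 joins the terminal nitrogen to the alkene carbon that bears the methyl group. In the same step C8-N4 drops to a single bond, and C2-C5 drops to a single bond.

The step drawn here, read from left to right, is a 1,3-dipolar cycloaddition of a diazo compound to an alkene.

For the numbers that come next, here the level is B3LYP-D3(BJ)/def2-SVP in the gas phase, energies are told in electronic energy and a barrier is measured from the complex of the two partners, save where something else is named. Likewise, by bond order is meant the Wiberg bond order in the IAO basis, by charge the IAO charge.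

The atoms to watch are the pairs that must bond, C8 with C2 and N9 with C5. 3% into the stretch of the path in which the bonds change, the electronic energy at B3LYP-D3(BJ)/def2-SVP in the gas phase stands at 12.8 kcal/mol above the complex of the two partners; C8-C2 is 2.69 Å long (bond order 0.05), N9-C5 is 2.45 Å long (0.06).

Where on this stretch does the transition state lie? The transition state lies at 49% of the stretch of the path in which the bonds change.

How high does it stand? The calculation gives a 27.4 kcal/mol barrier at B3LYP-D3(BJ)/def2-SVP in the gas phase, in electronic energy, above the complex of the two partners. Beside it stands a 30.7 kcal/mol barrier at ωB97M-V/def2-TZVP//B3LYP-D3(BJ)/def2-SVP in the gas phase, in electronic energy, above the complex of the two partners.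

Is this transition state early, central or late? Early or late is judged here by the bond orders: on average the two forming bonds have come 44% of their way at the transition state (early under 40%, late over 60%), which makes it central; the place on the way, in per cent of the stretch, is a second measure.

The path has a single stage.

How do C8-C2 and N9-C5 stand where the stretch is complete? 100% into the stretch of the path in which the bonds change, the electronic energy at B3LYP-D3(BJ)/def2-SVP in the gas phase stands at 0.5 kcal/mol above the complex of the two partners; C8-C2 is 1.71 Å long (bond order 0.88), N9-C5 is 1.53 Å long (0.95).

From the point at 100% of that stretch the energy has 6.1 kcal/mol yet to fall to the minimum at the product end of the path. The step has a reaction energy of -5.6 kcal/mol at B3LYP-D3(BJ)/def2-SVP in the gas phase, in electronic energy, between the minima at the two ends of the path. B3LYP-D3(BJ)/def2-SVP puts this step's reaction energy too high: on the same geometries ωB97M-V/def2-TZVP gives -13.4 kcal/mol.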